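Look at which groups sit on the reacting atoms in this reaction as drawn: `C[Si](C)(C)O[C:4]1=[CH:2][C:5](=[O:7])[C:1](=[O:8])[N:10]1C>>C[Si](C)(C)O/[C:4](=[N:10]\C)[CH:2]=[C:5]=[O:7].[C-:1]#[O+:8]`. As drawn, from left to right, this step is a loss of carbon monoxide from a pyrrole-2,3-dione to an imidoylketene.

What does the ring of the reactant hold? It has five atoms, and you can read them round as N10, C1, C5, C2 and C4. N10 carries a methyl group. C1 and C5 are neighbouring carbonyl carbons, with C1 bearing O8 and C5 bearing O7. C2 carries the one hydrogen on the ring and is joined to C4 by a double bond. C4 carries the trimethylsilyloxy group and closes the ring by its bond to N10.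

Which bonds go? Two ring bonds break, N10-C1 and C1-C5, and you will see that both belong to C1, the carbon between N10 and C5. That carbon leaves the ring with O8 as carbon monoxide, drawn with a triple bond between C1 and O8, a formal negative charge on C1 and a formal positive charge on O8.

And what remains of the ring? You now have an open chain. N10-C4 rises to a double bond, which gives N10 just its methyl group and C4 as neighbours, and C4 keeps the trimethylsilyloxy group. C2-C4 drops to a single bond and C5-C2 rises to a double bond. C5 now bears just C2 and O7, with a double bond to each, and C2 keeps its hydrogen.

Both barriers are electronic energies in the gas phase, counted from the reactant at its lowest located minimum, on geometries from B3LYP-D3(BJ)/def2-SVP. This step's barrier is 42.8 kcal/mol at M06-2X/def2-TZVP and 42.6 kcal/mol at ωB97M-V/def2-TZVP: it moves by -0.2 kcal/mol. In its class, 84 steps computed alike, the same change comes to +0.1 kcal/mol in the median and to between -0.3 kcal/mol and +0.5 kcal/mol in eight of ten: this step lies inside that span. The class's median move, +0.1 kcal/mol, is small: what counts on a next step of this class computed alike is the allowance: the barrier at M06-2X/def2-TZVP with the median added came within 0.4 kcal/mol of the barrier at ωB97M-V/def2-TZVP in eight of ten or more of these steps. This step's own sum, 42.9 kcal/mol, misses its barrier at ωB97M-V/def2-TZVP by 0.3 kcal/mol: within the allowance.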